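`c1ccc([C@@H:5]2[C:4](C3CC3)=[CH:6][CH2:2][N:1]=[N:8]2)cc1>>c1ccc(/[CH:5]=[C:4](/C2CC2)[CH:6]=[CH2:2])cc1.[N:8]#[N:1]`

`c1ccc([C@@H:5]2[C:4](c3ncco3)=[CH:6][CH2:2][N:1]=[N:8]2)cc1>>c1ccc(/[CH:5]=[C:4](/c2ncco2)[CH:6]=[CH2:2])cc1.[N:8]#[N:1]`

As drawn, from left to right, either reaction is a retro-Diels-Alder loss of dinitrogen from a 3,6-dihydropyridazine to a diene.

The cyclopropyl member and the oxazol-2-yl member differ in one group, the substituent on C4. In the cyclopropyl member this group is a saturated carbon ring of three atoms, joined to C4 through one of its carbons. In the oxazol-2-yl member it is a five-membered ring holding one oxygen and one nitrogen, joined to C4 through the carbon between these two heteroatoms. Everything else in the two reactants is drawn alike. Each reactant is a six-membered ring that runs C5, C4, C6, C2, N1, N8 and back to C5. C4 and C6 carry the ring's carbon-carbon double bond, and N1 and N8 carry its nitrogen-nitrogen double bond. C2 is a methylene carbon, and C5 is a stereocentre bearing a hydrogen and a phenyl group. In both reactions C5-N8 and C2-N1 break, and no two atoms that are unbonded in the reactant become bonded. C5-C4 and C6-C2 each rise to a double bond, C4-C6 drops to a single bond, and N1-N8 ends as a triple bond. The changed group sits on C4, an atom that keeps all its bonded neighbours and stands directly next to C5, which loses its bond to N8. The products are dinitrogen, made of N1 and N8, and an open-chain diene with the carbon chain C5, C4, C6, C2, which has the phenyl group on C5, the varied group on C4 and a methylene end at C2.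

Electronic energy and the gas phase apply to every barrier here; gaps of 1.0 kcal/mol or less are left uncalled; each structure is the one optimised at B3LYP-D3(BJ)/def2-SVP, whatever the level of its energy; either member's barrier starts from the reactant at its lowest located minimum.

At M06-2X/def2-TZVP, the cyclopropyl member has a barrier of 13.8 kcal/mol and the oxazol-2-yl member one of 11.6 kcal/mol; the gap is 2.2 kcal/mol, and the lower barrier is the oxazol-2-yl member's.

The cyclopropyl member comes to a barrier of 15.2 kcal/mol at ωB97M-V/def2-TZVP, the oxazol-2-yl member to one of 13.1 kcal/mol, a gap of 2.1 kcal/mol with the oxazol-2-yl member as the lower.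

The cyclopropyl member's barrier moves by +1.4 kcal/mol from M06-2X/def2-TZVP to ωB97M-V/def2-TZVP, the oxazol-2-yl member's by +1.5 kcal/mol; the gap, the oxazol-2-yl member's barrier less the cyclopropyl member's, goes from -2.2 kcal/mol to -2.1 kcal/mol: a move of 0.1 kcal/mol.

Over 315 counted pairs, made of 253 reactions of this class, a gap moves by 0.2 kcal/mol in the median where a barrier moves by 1.1 kcal/mol (sizes alone), and by 0.3 kcal/mol or less in eight pairs of ten; counted over the 146 pairs whose gap is called at M06-2X/def2-TZVP: the same order at ωB97M-V/def2-TZVP in 133, the other order in none, too close to call in 13; this pair is among those counted.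

If a further pair of this class is in question, carry the gap over from M06-2X/def2-TZVP to ωB97M-V/def2-TZVP unchanged and allow 0.3 kcal/mol, which covers eight cases of ten; a barrier by itself moves by 1.1 kcal/mol in the median, at least twice as far as a gap (0.2 kcal/mol); the 0.3 kcal/mol comes from the spread of the gaps' moves and says nothing of the error of either level.

This pair's own move of the gap, 0.1 kcal/mol, lies within the 0.3 kcal/mol that covers eight cases of ten; and the order stands: the lower barrier is the oxazol-2-yl member's at M06-2X/def2-TZVP and at ωB97M-V/def2-TZVP.

How often such an estimate holds was counted on some computed cases of the class; for further cases it may hold less often.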